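The step as drawn is `C[C:1](=O)[O:4]/[CH:3]=[N:2]/c1ccc(C(F)(F)F)cc1>>C[C:1](=O)[N:2](c1ccc(C(F)(F)F)cc1)[CH:3]=[O:4]`. On the left side, C1 is the carbonyl carbon of an acetyl group and is bonded to O4. O4 is bonded to C3, which carries one hydrogen and is drawn double to N2. N2 carries an aryl ring with a trifluoromethyl group on it. On the right side, the acetyl group sits on N2 and C3 is a formyl carbon with O4 as its carbonyl oxygen. So the N2-C1 bond forms and the O4-C1 bond breaks, while C3-O4 rises to a double bond and C3-N2 drops to a single bond.

The step drawn here, read from left to right, is a Mumm rearrangement.

From the structures one would expect N2 to attack the carbonyl at C1 through a cyclic transition state holding C1, O4, C3 and N2. The forecaster reasoned that the nitrogen lone pair would have to swing in at an awkward angle. It reasoned that the trifluoromethyl group would make N2 a weaker nucleophile. The acetyl carbonyl was thought to be only moderately electrophilic. The forecaster expected the whole step to release energy. It thought that a carbon-oxygen double bond should be much stronger than the carbon-nitrogen double bond given up. The forecaster reasoned that two carbonyls on one nitrogen would compete for its lone pair, and that the conjugation should still be worth a good deal.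

To put numbers on this, the level is ωB97M-V/def2-TZVP//B3LYP-D3(BJ)/def2-SVP in the gas phase and the energies are given in electronic energy, unless something else is named; a barrier is counted from the reactant at its lowest located minimum. The calculation places the saddle point at a barrier of 25.2 kcal/mol in electronic energy above the reactant at its lowest located minimum at ωB97M-V/def2-TZVP//B3LYP-D3(BJ)/def2-SVP in the gas phase. The blind forecast of 33.0 kcal/mol for the barrier in electronic energy above the reactant at its lowest located minimum at ωB97M-V/def2-TZVP//B3LYP-D3(BJ)/def2-SVP in the gas phase was 7.8 kcal/mol too high.

Zero-point energy is the vibrational energy a molecule keeps even at absolute zero. With that term included, the step shows a barrier of 24.4 kcal/mol in electronic energy with zero-point energy above the reactant at its lowest located minimum at ωB97M-V/def2-TZVP//B3LYP-D3(BJ)/def2-SVP in the gas phase. Enthalpy comes next, with a barrier of 24.1 kcal/mol in enthalpy above the reactant at its lowest located minimum at ωB97M-V/def2-TZVP//B3LYP-D3(BJ)/def2-SVP in the gas phase. The harmonic treatment of free energy gives a barrier of 25.2 kcal/mol in free energy (harmonic, 1 atm) above the reactant at its lowest located minimum at ωB97M-V/def2-TZVP//B3LYP-D3(BJ)/def2-SVP in the gas phase. Handling the low modes after Grimme gives a barrier of 24.9 kcal/mol in free energy (low modes after Grimme, 1 atm) above the reactant at its lowest located minimum at ωB97M-V/def2-TZVP//B3LYP-D3(BJ)/def2-SVP in the gas phase. The standard state is the last item on the list: the harmonic treatment shows a barrier of 25.2 kcal/mol in free energy (harmonic, 1 M) above the reactant at its lowest located minimum at ωB97M-V/def2-TZVP//B3LYP-D3(BJ)/def2-SVP in the gas phase, and the Grimme treatment shows a barrier of 24.9 kcal/mol in free energy (low modes after Grimme, 1 M) above the reactant at its lowest located minimum at ωB97M-V/def2-TZVP//B3LYP-D3(BJ)/def2-SVP in the gas phase.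

So far every count began at the reactant's lowest minimum. Counted from the minimum at the reactant end of the path, the same saddle point stands at a barrier of 20.5 kcal/mol in electronic energy above the minimum at the reactant end of the path at ωB97M-V/def2-TZVP//B3LYP-D3(BJ)/def2-SVP in the gas phase.

Now to where the step leads. The step ends with a reaction energy of -14.0 kcal/mol in electronic energy between the minima at the two ends of the path at ωB97M-V/def2-TZVP//B3LYP-D3(BJ)/def2-SVP in the gas phase. The same two minima give a reaction energy of -15.4 kcal/mol in electronic energy between the minima at the two ends of the path at B3LYP-D3(BJ)/def2-SVP in the gas phase. The relaxed molecules show a reaction energy of -10.7 kcal/mol in electronic energy between the separate, relaxed molecules of the two sides at ωB97M-V/def2-TZVP//B3LYP-D3(BJ)/def2-SVP in the gas phase. The blind forecast of -15.0 kcal/mol for the reaction energy in electronic energy between the separate, relaxed molecules of the two sides at ωB97M-V/def2-TZVP//B3LYP-D3(BJ)/def2-SVP in the gas phase was 4.3 kcal/mol too low.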